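`CC(=O)[N-:7]/[N+:8](C)=[N:1]/C.c1ccc([C:4]#[CH:9])nc1`

N7 carries an acetyl group and a negative charge, N8 beside it a methyl group and a positive charge, and N1 at the far end another methyl group. On the alkyne, C4 bears the pyridine ring, joined through the ring carbon next to the ring nitrogen, while C9 bears a hydrogen.

The step as drawn: `CC(=O)[N-:7]/[N+:8](C)=[N:1]/C.c1ccc([C:4]#[CH:9])nc1>>CC(=O)[N:7]1[N:8](C)[N:1](C)[C:4](c2ccccn2)=[CH:9]1`.

As drawn, from left to right, this step is a 1,3-dipolar cycloaddition of an azimine to an alkyne.

N1-C4 and N7-C9 are the new bonds, N1-N8 drops to a single bond, and C4-C9 drops to a double bond. The product ring has five atoms, three of them nitrogens in a row, and all three substituents on those nitrogens stay in place.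

The forecaster reasoned that the negative charge on N7 would reach only partly into the acetyl carbonyl. It thought the nitrogen-nitrogen pi system weak and the dipole high in energy. The forecaster pictured N7 as a strong nucleophile. The forecaster judged that the pyridyl group should make the alkyne somewhat electron-poor. It concluded that these features should keep the barrier down.

For the overall change, the forecaster reasoned that two strong sigma bonds would replace the alkyne pi bond and the weak nitrogen-nitrogen pi bond. It expected the dipole to give up little stabilisation and the step to release energy readily. The forecaster argued that the release should stay short of a triazole-forming reaction since the new ring would not be aromatic. It expected some eclipsing between the adjacent methyl and acetyl groups as well.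

Now the climb. Unless something else is named, an energy here is an electronic energy at ωB97M-V/def2-TZVP on geometries from B3LYP-D3(BJ)/def2-SVP in the gas phase, and a barrier is counted from the separated molecules.

For the saddle point the calculation gives a barrier in electronic energy above the separated molecules at ωB97M-V/def2-TZVP//B3LYP-D3(BJ)/def2-SVP in the gas phase that comes to 8.5 kcal/mol.

The blind forecast of 13.0 kcal/mol for the barrier in electronic energy above the separated molecules at ωB97M-V/def2-TZVP//B3LYP-D3(BJ)/def2-SVP in the gas phase lies 4.5 kcal/mol over the calculated value.

Next on the ladder comes a barrier in electronic energy with zero-point energy above the separated molecules at ωB97M-V/def2-TZVP//B3LYP-D3(BJ)/def2-SVP in the gas phase that comes to 9.6 kcal/mol. Enthalpy gives a barrier in enthalpy above the separated molecules at ωB97M-V/def2-TZVP//B3LYP-D3(BJ)/def2-SVP in the gas phase that comes to 9.1 kcal/mol. At the free-energy rung stands a barrier in free energy (harmonic, 1 atm) above the separated molecules at ωB97M-V/def2-TZVP//B3LYP-D3(BJ)/def2-SVP in the gas phase that comes to 23.1 kcal/mol. Going from electronic energy to free energy (harmonic, 1 atm) at B3LYP-D3(BJ)/def2-SVP in the gas phase raises the barrier, counted from the separated molecules, by 14.6 kcal/mol. The low-mode treatment gives a barrier in free energy (low modes after Grimme, 1 atm) above the separated molecules at ωB97M-V/def2-TZVP//B3LYP-D3(BJ)/def2-SVP in the gas phase that comes to 23.8 kcal/mol.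

A standard state for dissolved species is the reference concentration at which a free energy is quoted, a molar concentration for each species, whereas a gas is referred to a fixed pressure. With that reference come a barrier in free energy (harmonic, 1 M) above the separated molecules at ωB97M-V/def2-TZVP//B3LYP-D3(BJ)/def2-SVP in the gas phase that comes to 21.2 kcal/mol and a barrier in free energy (low modes after Grimme, 1 M) above the separated molecules at ωB97M-V/def2-TZVP//B3LYP-D3(BJ)/def2-SVP in the gas phase that comes to 21.9 kcal/mol.

On to where the step leads. The path ends with a -56.2 kcal/mol reaction energy in electronic energy between the minima at the two ends of the path at ωB97M-V/def2-TZVP//B3LYP-D3(BJ)/def2-SVP in the gas phase. The two ends also carry a -56.5 kcal/mol reaction energy in electronic energy between the minima at the two ends of the path at B3LYP-D3(BJ)/def2-SVP in the gas phase. The separated molecules show a -67.7 kcal/mol reaction energy in electronic energy between the separate, relaxed molecules of the two sides at ωB97M-V/def2-TZVP//B3LYP-D3(BJ)/def2-SVP in the gas phase.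

The blind forecast of -42.0 kcal/mol for the reaction energy in electronic energy between the separate, relaxed molecules of the two sides at ωB97M-V/def2-TZVP//B3LYP-D3(BJ)/def2-SVP in the gas phase lies 25.7 kcal/mol over the calculated value.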